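`O=c1o[cH:3][cH:4][cH:8][c:5]1Cl.C[C:9]#[C:7]Br>>C[C:9]1=[C:7](Br)[C@H:3]2OC(=O)[C@:5]1(Cl)[CH:8]=[CH:4]2`

`O=c1o[cH:3][cH:4][cH:8][c:5]1C(F)(F)F.C[C:9]#[C:7]Br>>C[C:9]1=[C:7](Br)[C@@H:3]2OC(=O)[C@@:5]1(C(F)(F)F)[CH:8]=[CH:4]2`

Each of the two reactions drawn here, read from left to right, is a Diels-Alder reaction of a 2-pyrone with an alkyne.

The chloro member and the trifluoromethyl member use the same alkyne and the same pyrone skeleton. The alkyne is a propyne with a methyl group on C9 and a bromine atom on C7. The pyrone is a six-membered ring of five carbon atoms and one oxygen atom, a cyclic ester. From the ring oxygen, the ring runs through C3, C4, C8 and C5 to the carbonyl carbon and back to the oxygen; C3, C4 and C8 each bear one hydrogen. In both members, two bonds form: C5-C9 and C3-C7. No bond breaks as drawn. C4-C3 drops to a single bond, and C5-C8 drops to a single bond. C8-C4 rises to a double bond. The triple bond C9-C7 is drawn as a double bond in the product. The one group that differs stands on C5: a chlorine atom in the chloro member, a trifluoromethyl group in the trifluoromethyl member. C5 is a reacting atom, so the changed group sits directly on an atom that gains a bond. Each product is a bridged bicyclic lactone with C3 and C5 as bridgeheads. Three two-atom bridges join them: the ring oxygen with the carbonyl carbon, C4 with C8, and C7 with C9. C7 keeps the bromine atom and C9 the methyl group. C5 ends with four single bonds: to the changed group, the carbonyl carbon, C8 and C9.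

For either member a barrier is the height above the separated molecules; the barriers are told at B3LYP-D3(BJ)/def2-SVP, in the gas phase, all of them; no lower barrier is named where the two lie within 1.0 kcal/mol; no structure is optimised anew for the other kind of energy: geometries and harmonic frequencies are those of B3LYP-D3(BJ)/def2-SVP; 298.15 K and 1 atm, ideal gas, are the conditions of the free energies; at the saddle point the two molecules move as one: of two molecules' translation and rotation only one molecule's is left, and the free energy counts that loss where the electronic energy does not. The chloro member comes to a barrier of 16.2 kcal/mol in electronic energy, the trifluoromethyl member to one of 18.3 kcal/mol: the two lie 2.1 kcal/mol apart, and the chloro member has the lower barrier. The barriers in free energy are 28.9 kcal/mol for the chloro member and 31.0 kcal/mol for the trifluoromethyl member: the two lie 2.1 kcal/mol apart, and the chloro member has the lower barrier. With the change of the kind of energy the chloro member's barrier moves by +12.7 kcal/mol and the trifluoromethyl member's by +12.7 kcal/mol: taken as the trifluoromethyl member's barrier less the chloro member's, the gap is +2.1 kcal/mol before the change and after, no move to the tenth. Over 533 counted pairs, made of 315 reactions of this class, barriers move by 13.3 kcal/mol in the median, gaps by 0.6 kcal/mol, each taken without its sign; in eight of ten pairs the gap moves by 1.9 kcal/mol at most; the order that is called in electronic energy, in 344 pairs, stands in free energy in 265, is turned round in 4 and is too close to call in 75; the count holds this pair too. Turning to a further pair of the class, carry the gap over from electronic energy to free energy unchanged and allow 1.9 kcal/mol, which covers eight cases of ten; against a gap's 0.6 kcal/mol, a barrier's own median move is 13.3 kcal/mol: twice as much or more; these numbers leave aside how near the harmonic treatment comes to the truth. Worked on this pair: a move of 0.0 kcal/mol, within the 1.9 kcal/mol that eight of ten keep; the pair's order holds: the chloro member has the lower barrier in electronic energy and in free energy.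

How often such an estimate holds was counted on some computed cases of the class; for further cases it may hold less often.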